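Look at what sits on the reacting carbons in `CC(=O)[CH:3]=[N+:4]=[N-:8].O=S(=O)(c1ccc(Cl)cc1)[C:5]#[N:7]>>CC(=O)[C@@H:3]1[N:4]=[N:8][N:7]=[C:5]1S(=O)(=O)c1ccc(Cl)cc1`: an acetyl group and one hydrogen on C3 of the diazo compound, and a sulfonyl group on C5 of the nitrile. The step drawn here, read from left to right, is a 1,3-dipolar cycloaddition of a diazo compound to a nitrile.

The diazo compound is a methyl ketone with its diazo unit on the carbon next to the carbonyl. That carbon is C3. It is doubly bonded to N4, and N4 is doubly bonded to the end nitrogen, N8. As drawn, N4 carries a formal plus charge and N8 a formal minus charge. The carbonyl carbon of the acetyl group is the direct neighbour of C3, and the methyl group stands on the far side of that carbonyl.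

The partner is a cyano group on sulfur. C5 is triply bonded to N7 and singly bonded to the sulfur atom, and it bears no hydrogen. That sulfur carries two oxygens and a benzene ring, and the ring has a chlorine para to the sulfur. The oxygens, the benzene ring and the chlorine stay as drawn through the step.

Two bonds form. C3 bonds to C5, carbon to carbon, and N8 bonds to N7, nitrogen to nitrogen. So the two ends of the diazo unit join the two ends of the triple bond, and no atom leaves either molecule. In the same step, C3-N4 drops to a single bond and C5-N7 becomes a double bond.

The product has a new five-membered ring of two carbons and three nitrogens, and the formal charges are gone. C3 is now a stereocentre bearing its hydrogen and the acetyl group, and C5 bears the sulfonyl group.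

In this class two molecules meet at the saddle point; level, geometries and harmonic frequencies: B3LYP-D3(BJ)/def2-SVP; ideal gases, 298.15 K, 1 atm each; barriers count from the separated molecules. From electronic to Gibbs free energy a barrier adds three changes: zero-point energy, thermal enthalpy, and entropy times minus the temperature. In electronic energy 5.7 kcal/mol, in free energy 20.1 kcal/mol: this reaction's correction comes to +14.4 kcal/mol. Two molecules become one unit at the saddle point, so free motion turns into vibration: the entropy term alone comes to +13.8 kcal/mol. Four in five of 47 counted reactions of the class show a correction from +12.7 kcal/mol to +14.6 kcal/mol, median +13.9 kcal/mol; here it lies inside that range. Among these reactions a correction of +13.9 kcal/mol brought the electronic barrier to the one in free energy, within a margin of 1.2 kcal/mol, in at least four cases in five. This reaction's own sum, 19.6 kcal/mol, misses the computed 20.1 kcal/mol by 0.5 kcal/mol: inside the margin.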